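The forecaster could see the two structures, the bonds that change, the level, the medium and what was asked; it could see no number of the calculation. Partner A is `O=[C:3]=[CH:4]F`, which bears C3 and C4, and partner B is `[O:8]=[CH:9]c1cccs1`, which bears O8 and C9. The drawn product holds a four-membered ring with a fluorine on one carbon and a thienyl group on another. C4-C9 forms and C3-O8 forms, while C4-C3 drops to a single bond and C9-O8 drops to a single bond.

Which end of the ketene would react first? The forecaster reasoned that the ketene would be electrophilic at its central carbon C3. It expected the lone pair of O8 to attack C3 as the first and dominant event.

What would the substituents do? The forecaster argued that the fluorine on C4 would withdraw density and sharpen the electrophilicity of C3. The thienyl ring on C9 should delocalize the positive charge expected to develop on the carbonyl carbon. Both effects should lower the barrier against an unsubstituted ketene and an aliphatic aldehyde. The forecaster reasoned that reorganisation and loss of ketene conjugation would still demand a price, and it guessed a barrier on that footing.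

What would the saddle point look like? It expected C3-O8 to be short there and C4-C9 to be long. The forecaster reasoned that the heavy-atom framework would lie roughly midway between the separated partners and the closed ring, and it concluded that the transition state would be central.

How high is the climb? Here the level is ωB97M-V/def2-TZVP//B3LYP-D3(BJ)/def2-SVP in the gas phase and the energies are given in electronic energy, unless something else is named; a barrier is counted from the complex of the two partners. For the separated molecules there is a barrier of 3.9 kcal/mol in electronic energy above the separated molecules at B3LYP-D3(BJ)/def2-SVP in the gas phase. The climb from the complex comes to a barrier of 16.0 kcal/mol in electronic energy above the complex of the two partners at ωB97M-V/def2-TZVP//B3LYP-D3(BJ)/def2-SVP in the gas phase. The blind forecast of 26.0 kcal/mol for the barrier in electronic energy above the complex of the two partners at ωB97M-V/def2-TZVP//B3LYP-D3(BJ)/def2-SVP in the gas phase was 10.0 kcal/mol too high. The step as a whole carries a -34.1 kcal/mol reaction energy in electronic energy between the minima at the two ends of the path at ωB97M-V/def2-TZVP//B3LYP-D3(BJ)/def2-SVP in the gas phase.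

What does each partner pay on the way up? The electronic distortion energy of partner A at B3LYP-D3(BJ)/def2-SVP in the gas phase, 16.9 kcal/mol, is larger than that of partner B, 3.3 kcal/mol. Set against this cost is an electronic interaction energy of -16.4 kcal/mol between the two distorted partners at the transition state at B3LYP-D3(BJ)/def2-SVP in the gas phase. Two orbital gaps also connect the partners. The gap from the HOMO of partner B to the LUMO of partner A at B3LYP-D3(BJ)/def2-SVP, 4.8 eV, is larger than the gap from the HOMO of partner A to the LUMO of partner B at B3LYP-D3(BJ)/def2-SVP, 4.5 eV.

Where does the carbon-carbon bond stand? The optimised structure has a C4-C9 distance of 2.64 Å at the transition state. The forecast of 2.35 Å for C4-C9 was 0.29 Å too short. The path ends with a C4-C9 distance of 1.55 Å at the product end of the path.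

And the bond to oxygen? Here the calculation has a C3-O8 distance of 1.72 Å at the transition state. The forecast of 1.85 Å for C3-O8 was 0.13 Å too long, which counts as a hit. The ring closes with a C3-O8 distance of 1.37 Å at the product end of the path.

The final question needs a measure: charges are IAO charges and bond orders are Wiberg bond orders in the IAO basis, at B3LYP-D3(BJ)/def2-SVP. How far have the bonds come? The structure carries a C4-C9 bond order of 0.15 at the transition state and a C3-O8 bond order of 0.48. The two drawn double bonds stand at a C4-C3 bond order of 1.42 and a C9-O8 bond order of 1.43. C4-C9 has made 15% of its change in bond order, and C3-O8 has made 43% of its change in bond order. On average the two forming bonds stand at 29% of their change in bond order, with a synchronicity of 0.53 at the transition state. Along the path the bonds change in one stage. The blind forecast that the transition state would be central does not hold: the transition state is early.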